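In `C[C@H:5]1[C:1](=O)[NH:2][C@@H:4]1O>>C/[CH:5]=[CH:4]/O.O=[C:1]=[NH:2]`, C4 bears a hydroxyl group and a hydrogen, C5 a methyl group and a hydrogen, C1 a carbonyl oxygen, and N2 a hydrogen. This step is classed by the bonds that change in it: a carbon-carbon bond breaks, a carbon-nitrogen bond breaks, a carbon-carbon single bond becomes a double bond and a carbon-nitrogen single bond becomes a double bond; the other members are steps that start from one molecule, taken from two public data sets and computed anew, that share this pattern. The sorting looks at the changing bonds and at which of them share an atom, at nothing beyond in the molecule; the members hold up to 9 non-hydrogen atoms. The reactant is a four-membered lactam whose ring runs from C1 through N2, C4 and C5 back to C1. N2 stands between the carbonyl carbon C1 and C4. C4 is a hemiaminal carbon, bonded to nitrogen and to the oxygen of the hydroxyl group. Both C4 and C5 are drawn as stereocentres. The step cuts the ring at two opposite bonds: C5-C1 breaks and C4-N2 breaks. No bond forms between atoms that were apart in the reactant. The one molecule gives two: an enol with a new C4-C5 double bond, drawn trans, with the hydroxyl group on C4 and the methyl group on C5, and isocyanic acid, with a new N2-C1 double bond, in which C1 now bears two double bonds, one to N2 and one to oxygen. In this class one molecule passes through the saddle point; level, geometries and harmonic frequencies: B3LYP-D3(BJ)/def2-SVP, gas phase; both barriers count from the minimum at the reactant end of the path. No vibration is ever at rest; what all of them keep at absolute zero is the zero-point energy, and its change enters the barrier. This step's barrier: 40.6 kcal/mol in electronic energy, 38.6 kcal/mol with zero-point energy; the correction is -2.0 kcal/mol. Over 77 counted steps of the class: a median correction of -3.1 kcal/mol, -3.9 kcal/mol to -1.9 kcal/mol for four in five; this step's correction lies inside that range. With only the electronic barrier of a further step in hand: take off 3.1 kcal/mol, keep 1.2 kcal/mol as margin; at least four of five counted steps lay inside. Tried on this step: 40.6 kcal/mol with 3.1 kcal/mol taken off comes to 37.5 kcal/mol; the calculation gives 38.6 kcal/mol: 1.1 kcal/mol off, inside the margin.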